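`COc1ccc([C:3]2=[CH:1][CH2:7][N:6]2C(C)=O)cc1`

N6-C7 is the one bond that has to break in `COc1ccc([C:3]2=[CH:1][CH2:7][N:6]2C(C)=O)cc1>>COc1ccc(/[C:3]([CH:1]=[CH2:7])=[N:6]\C(C)=O)cc1`. No new bond is drawn between atoms that were apart. The reactant holds a four-membered ring with one nitrogen, and that nitrogen bears the acetyl group. The methoxyphenyl ring stands on C3. C3-C1 drops to a single bond, N6-C3 rises to a double bond and C1-C7 rises to a double bond. As drawn, from left to right, this step is a ring opening of N-acyl-2-azetines to N-acyl-1-azadienes.

How high is the climb to the saddle point of this step? What exactly is being quoted when a barrier is named for it: which kind of energy, and counted from which zero? Throughout, energies are given in electronic energy at ωB97M-V/def2-TZVP//B3LYP-D3(BJ)/def2-SVP in the gas phase and a barrier is counted from the reactant at its lowest located minimum, unless something else is named. On that footing the calculation finds a barrier of 37.3 kcal/mol at ωB97M-V/def2-TZVP//B3LYP-D3(BJ)/def2-SVP in the gas phase, in electronic energy, above the reactant at its lowest located minimum.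

Bare electronic energy is the opening kind. What does the zero-point term make of the same saddle point? With it the molecule faces a barrier of 35.4 kcal/mol at ωB97M-V/def2-TZVP//B3LYP-D3(BJ)/def2-SVP in the gas phase, in electronic energy with zero-point energy, above the reactant at its lowest located minimum. Enthalpy is the next kind, and for it the calculation has a barrier of 35.4 kcal/mol at ωB97M-V/def2-TZVP//B3LYP-D3(BJ)/def2-SVP in the gas phase, in enthalpy, above the reactant at its lowest located minimum. Free energy is the kind after that, and here the saddle point carries a barrier of 35.5 kcal/mol at ωB97M-V/def2-TZVP//B3LYP-D3(BJ)/def2-SVP in the gas phase, in free energy (harmonic, 1 atm), above the reactant at its lowest located minimum. Put as a shift, the barrier, counted from the reactant at its lowest located minimum, falls by 1.8 kcal/mol when free energy (harmonic, 1 atm) takes the place of electronic energy at B3LYP-D3(BJ)/def2-SVP in the gas phase.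

Two choices inside free energy remain open: how are the low modes handled, and to which standard state does the number refer? For the low modes the computed value is a barrier of 35.5 kcal/mol at ωB97M-V/def2-TZVP//B3LYP-D3(BJ)/def2-SVP in the gas phase, in free energy (low modes after Grimme, 1 atm), above the reactant at its lowest located minimum. The standard state names the pressure or concentration at which each species is taken to stand when its free energy is quoted, and for a dissolved species that is a fixed molar concentration. With that reference in place, the saddle point carries a barrier of 35.5 kcal/mol at ωB97M-V/def2-TZVP//B3LYP-D3(BJ)/def2-SVP in the gas phase, in free energy (harmonic, 1 M), above the reactant at its lowest located minimum. Both choices at once give a barrier of 35.5 kcal/mol at ωB97M-V/def2-TZVP//B3LYP-D3(BJ)/def2-SVP in the gas phase, in free energy (low modes after Grimme, 1 M), above the reactant at its lowest located minimum.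

From where does the count start? The molecule enters alone, with no partner. The minimum at the reactant end of the path is a starting point of its own, and from it the calculation has a barrier of 37.3 kcal/mol at ωB97M-V/def2-TZVP//B3LYP-D3(BJ)/def2-SVP in the gas phase, in electronic energy, above the minimum at the reactant end of the path.

Where does the step lead? The path ends at `C=C/C(=N/C(C)=O)c1ccc(OC)cc1`. The step shows a -7.4 kcal/mol reaction energy at B3LYP-D3(BJ)/def2-SVP in the gas phase, in electronic energy, between the minima at the two ends of the path. The path carries a -8.5 kcal/mol reaction energy at ωB97M-V/def2-TZVP//B3LYP-D3(BJ)/def2-SVP in the gas phase, in electronic energy, between the minima at the two ends of the path.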